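`O=c1o[c:1](C(F)(F)F)[cH:3][cH:7][cH:8]1.CO[C:5]#[CH:4]>>CO[C:5]1=[CH:4][C@@H:8]2C(=O)O[C@@:1]1(C(F)(F)F)[CH:3]=[CH:7]2`

`C[c:1]1oc(=O)[cH:8][cH:7][cH:3]1.CO[C:5]#[CH:4]>>CO[C:5]1=[CH:4][C@H:8]2C(=O)O[C@:1]1(C)[CH:3]=[CH:7]2`

As drawn, from left to right, either reaction is a Diels-Alder reaction of a 2-pyrone with an alkyne.

Same in both the trifluoromethyl member and the methyl member: the alkyne and the pyrone skeleton. The alkyne carries a methoxy group on C5 and a hydrogen on its terminal carbon, C4. The pyrone ring has six atoms, five carbons and one oxygen, and one of the carbons is a carbonyl carbon. Going round it: ring oxygen, C1, C3, C7, C8, carbonyl carbon, back to the ring oxygen.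

Two bonds form, C8-C4 and C1-C5, joining the two ring ends C1 and C8 to the two alkyne carbons. Nothing is drawn as breaking. Inside the old ring, C3-C1 drops to a single bond, C8-C7 drops to a single bond, and C7-C3 rises to a double bond. C4-C5, triple in the alkyne, is drawn double in the product.

The one change between the members is the group on C1: trifluoromethyl in one, methyl in the other. Note where it sits: directly on a reacting atom. C1 gains the bond C1-C5 and keeps both the group and the ring oxygen.

Each product is a bridged bicycle with C1 and C8 as bridgeheads. The bridges are C3 with C7, C5 with C4, and the ring oxygen with the carbonyl carbon, a lactone link. The methoxy group stays on C5.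

One set of geometries, from the gas phase, serves both media; gaps of 1.0 kcal/mol or less are left uncalled; both members' barriers are counted from the separated molecules; all barriers here are electronic energies from one level, B3LYP-D3(BJ)/def2-SVP.

The trifluoromethyl member's barrier stands at 18.0 kcal/mol and the methyl member's at 18.8 kcal/mol in the gas phase: 0.8 kcal/mol apart, and so too close to call.

In a conductor-like polarizable continuum model of toluene the calculation gives 18.8 kcal/mol for the trifluoromethyl member and 19.9 kcal/mol for the methyl member: the trifluoromethyl member has the lower one, by 1.1 kcal/mol.

The barriers move by +0.8 kcal/mol for the trifluoromethyl member and by +1.1 kcal/mol for the methyl member between the gas phase and the conductor-like model of toluene; taken as the methyl member's barrier less the trifluoromethyl member's, the gap is +0.8 kcal/mol in the gas phase and +1.1 kcal/mol in the conductor-like model of toluene, a move of 0.3 kcal/mol.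

Among 533 counted pairs that 315 reactions of the class form, barriers move by 0.7 kcal/mol in the median, gaps by 0.2 kcal/mol, each taken without its sign; in eight of ten pairs the gap moves by 0.5 kcal/mol at most; 344 of the pairs have a gap that is called in the gas phase: in the conductor-like model of toluene the order is kept in 320 of these, turned round in none and too close to call in 24; the count holds this pair too.

Should a further pair of this class come up, the gap in the conductor-like model of toluene is usually found within 0.5 kcal/mol of the gap in the gas phase; the barriers themselves move at least twice as far: 0.7 kcal/mol in the median against 0.2 kcal/mol; how true the continuum model is lies outside these numbers.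

The gap of this pair moves by 0.3 kcal/mol, which lies within the 0.5 kcal/mol of eight in ten; and an order that cannot be called in the gas phase is called in the conductor-like model of toluene: the lower barrier is the trifluoromethyl member's.

How often such an estimate holds was counted on some computed cases of the class; for further cases it may hold less often.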